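The reaction as drawn is `O=[C:8]=[CH:1]C(F)(F)F.Fc1cc(F)cc([CH:3]=[O:7])c1>>O=[C:8]1[C@@H:1](C(F)(F)F)[C@@H:3](c2cc(F)cc(F)c2)[O:7]1`. The ketene `O=[C:8]=[CH:1]C(F)(F)F` carries a trifluoromethyl group on C1, and C1 is bonded to C8, the central ketene carbon. The aldehyde `[O:7]=[CH:3]c1cc(F)cc(F)c1` supplies C3 and O7, and C3 bears a ring with two fluorine atoms. The other member of the pair starts from `O=[C:8]=[CH:1]F`, with a fluorine atom on C1 in place of that group; the aldehyde stays the same. C1-C3 forms and C8-O7 forms, so the changed group stands on an atom that gains a bond, next to C8, which gains one too. C3-O7 drops to a single bond, and so does C1-C8. The ring of the product holds C1, C3, O7 and C8.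

The forecaster reasoned that O7 would be a weak nucleophile toward C8, since the two ring fluorines would make the aldehyde a poor donor. It expected negative charge to gather on C1 as O7 added to C8. The forecaster argued that the trifluoromethyl group would accept that charge with no lone pairs pushing back. The forecaster thought that the lone pairs of fluorine would push electron density into the ketene and leave C8 less electrophilic. The size of the trifluoromethyl group should cost some energy as C1-C3 closes, but the forecaster judged that cost to be smaller than the electronic gain. The forecaster expected the trifluoromethyl member to have the lower barrier and named a gap in its favour.

Energies are given in electronic energy at ωB97M-V/def2-TZVP//B3LYP-D3(BJ)/def2-SVP in the gas phase, unless something else is named, and a barrier is counted from the separated molecules. On the order of the two barriers, the blind forecast that the trifluoromethyl member would have the lower barrier does not hold: the barrier in electronic energy above the separated molecules at ωB97M-V/def2-TZVP//B3LYP-D3(BJ)/def2-SVP in the gas phase for the trifluoromethyl member, 26.2 kcal/mol, is higher than that for the fluoro member, 13.3 kcal/mol. The blind forecast of 2.0 kcal/mol for the gap by which the trifluoromethyl member would lie below the other, both barriers taken in electronic energy above the separated molecules at ωB97M-V/def2-TZVP//B3LYP-D3(BJ)/def2-SVP in the gas phase, came out 14.9 kcal/mol too large. In the calculation, the barrier in electronic energy above the separated molecules at ωB97M-V/def2-TZVP//B3LYP-D3(BJ)/def2-SVP in the gas phase of the trifluoromethyl member lies 12.9 kcal/mol above that of the fluoro member. Beside this gap, the barrier in electronic energy above the separated molecules at B3LYP-D3(BJ)/def2-SVP in the gas phase for the fluoro member, 8.1 kcal/mol, is lower than that for the trifluoromethyl member, 20.8 kcal/mol.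

For the transition states themselves, bond orders are Wiberg bond orders in the IAO basis and charges are IAO charges, at B3LYP-D3(BJ)/def2-SVP. The transition state of the fluoro member is early, and the transition state of the trifluoromethyl member is central. The changed group stands on C1. The bond to ask about now is C1-C3. Here C1-C3 at the transition state of the fluoro member, 2.45 Å, is longer than that bond at the transition state of the trifluoromethyl member, 2.40 Å. Then comes the bond at the central ketene carbon: C8-O7 at the transition state of the trifluoromethyl member, 1.64 Å, is shorter than that bond at the transition state of the fluoro member, 1.80 Å. Inside the trifluoromethyl member, at the transition state of the trifluoromethyl member, C1-C3 is less advanced than C8-O7. The charges on the ketene carbons come next. At the atom that carries the changed group, the charge on C1 at the transition state of the trifluoromethyl member, -0.36 e, is more negative than that at the transition state of the fluoro member, -0.01 e. At its ketene neighbour, the charge on C8 at the transition state of the fluoro member, 0.41 e, is more negative than that at the transition state of the trifluoromethyl member, 0.47 e. At the end of the step, the reaction energy in electronic energy between the separate, relaxed molecules of the two sides at ωB97M-V/def2-TZVP//B3LYP-D3(BJ)/def2-SVP in the gas phase for the trifluoromethyl member, -28.1 kcal/mol, is higher than that for the fluoro member, -41.6 kcal/mol.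

How does the barrier in this pair go with the C8-O7 distance at the transition state? In this pair the lower barrier in electronic energy above the separated molecules at ωB97M-V/def2-TZVP//B3LYP-D3(BJ)/def2-SVP in the gas phase goes with the longer C8-O7 distance at the transition state.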